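`Fc1ccc([C:8]#[N+:7][CH2-:3])cc1.FC(F)(F)[C:4]#[N:9]`

You have two bonds to make here, C8-C4 and C3-N9, and you can read both off the reaction as drawn: `Fc1ccc([C:8]#[N+:7][CH2-:3])cc1.FC(F)(F)[C:4]#[N:9]>>Fc1ccc([C:8]2=[N:7][CH2:3][N:9]=[C:4]2C(F)(F)F)cc1`. As drawn, from left to right, this step is a 1,3-dipolar cycloaddition of a nitrile ylide to a nitrile.

What are you looking at on the left? One molecule is the ylide, a chain of C8, N7 and C3. C8 is triple-bonded to N7, N7 carries the formal plus charge, and C3 carries the formal minus charge. What sits at C8? A phenyl ring with a fluorine para to C8. What sits at C3? Two hydrogens, which makes it a methylene end. The other molecule is the nitrile: C4 is triple-bonded to N9, C4 carries the trifluoromethyl group, and N9 has no other neighbour.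

And on the right? You have one neutral molecule, and it holds a five-membered ring with two nitrogens in it. Read it once: C8 is double-bonded to N7, N7 is single-bonded to C3, C3 is single-bonded to N9, N9 is double-bonded to C4, and C4 is single-bonded to C8.

Which bonds are new? C8-C4 joins the ylide's carbon to the nitrile's carbon, and C3-N9 joins the methylene end to the nitrile's nitrogen. What is gone? No bonded pair of atoms comes apart. C4-N9 is triple on the left and double on the right, C8 and N7 also go from a triple to a double bond, and the formal charges on N7 and C3 are gone.

By reaction energy is meant the difference between the separate, relaxed molecules of the two sides; one set of geometries, optimised at B3LYP-D3(BJ)/def2-SVP, serves both levels; electronic energies in the gas phase are used throughout. This step's reaction energy reads -69.7 kcal/mol at M06-2X/def2-TZVP and -73.1 kcal/mol at ωB97M-V/def2-TZVP; that is a shift of -3.4 kcal/mol. Over 39 counted steps of this class, the shift has its median at -3.8 kcal/mol; -4.1 kcal/mol to -3.3 kcal/mol holds eight of ten; among those counted, this step lies inside that span. Given a further step of the class, take 3.8 kcal/mol off its reaction energy at M06-2X/def2-TZVP to estimate the one at ωB97M-V/def2-TZVP, with a margin of 0.5 kcal/mol (how far the span above reaches from its median); the margin is on the shift between the two levels alone, not on how accurate either level is. Worked on this step, -69.7 kcal/mol less 3.8 kcal/mol makes -73.5 kcal/mol; the value computed at ωB97M-V/def2-TZVP is -73.1 kcal/mol; 0.4 kcal/mol apart, inside the margin.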